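In `COC[CH2:1][OH:7].Clc1ccc([N:5]=[CH2:4])cc1>>COC[CH:1]=[O:7].Clc1ccc([NH:5][CH3:4])cc1`, the bonds to be made are H1-C4 and H7-N5, and the bonds to be broken are H1-C1 and O7-H7. Read from the drawing, H1 travels from C1 of the alcohol to C4, the methylene end of the imine, and H7 travels from O7 to N5, the nitrogen that bears the ring carrying chlorine. In the drawn products, C1-O7 rises to a double bond and C4-N5 drops to a single bond. As drawn, from left to right, this step is an uncatalysed transfer of two hydrogens from an alcohol to an imine. The saddle point of this step and the minima on both sides were optimised at B3LYP-D3(BJ)/def2-SVP in the gas phase, and every other level in this discussion is a single point on those geometries. How high does the saddle point stand above the separated molecules? How far does that height differ from one level to the next, and in which direction? What is the energy between the two sides of the equation at each level?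

Energies are given in electronic energy at B3LYP-D3(BJ)/def2-SVP in the gas phase and a barrier is counted from the separated molecules, unless something else is named. The differences between levels come ahead of the barriers themselves. The geometry's own level carries a dispersion term, and the question is what that term does to the barrier. At B3LYP-D3(BJ)/def2-SVP, in electronic energy, the D3(BJ) dispersion term lowers the barrier, counted from the separated molecules, by 5.7 kcal/mol. Another functional on the same basis set is the next comparison. With B3LYP-D3(BJ)/def2-SVP as the reference, PBE0-D3(BJ)/def2-SVP//B3LYP-D3(BJ)/def2-SVP gives a barrier, counted from the separated molecules, that is 1.8 kcal/mol lower, in electronic energy in the gas phase. The next single point differs from the reference in functional and in basis set alike. With B3LYP-D3(BJ)/def2-SVP as the reference, M06-2X/def2-TZVP//B3LYP-D3(BJ)/def2-SVP gives a barrier, counted from the separated molecules, that is 11.4 kcal/mol higher, in electronic energy in the gas phase. Two further single points share one functional and use different basis sets, and each is taken against the same reference. With B3LYP-D3(BJ)/def2-SVP as the reference, ωB97X-D/6-311+G(d,p)//B3LYP-D3(BJ)/def2-SVP gives a barrier, counted from the separated molecules, that is 8.8 kcal/mol higher, in electronic energy in the gas phase. Its partner uses the other basis set. With B3LYP-D3(BJ)/def2-SVP as the reference, ωB97X-D/def2-TZVP//B3LYP-D3(BJ)/def2-SVP gives a barrier, counted from the separated molecules, that is 8.9 kcal/mol higher, in electronic energy in the gas phase.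

These shifts leave open the height of the barrier at each level, taken in the same order. The calculation assigns the step a barrier that comes to 17.6 kcal/mol above the separated molecules, in electronic energy at B3LYP-D3(BJ)/def2-SVP in the gas phase. Next in the series stands a barrier that comes to 23.3 kcal/mol above the separated molecules, in electronic energy at B3LYP/def2-SVP//B3LYP-D3(BJ)/def2-SVP in the gas phase. The step then has a barrier that comes to 15.8 kcal/mol above the separated molecules, in electronic energy at PBE0-D3(BJ)/def2-SVP//B3LYP-D3(BJ)/def2-SVP in the gas phase. Then comes a barrier that comes to 29.0 kcal/mol above the separated molecules, in electronic energy at M06-2X/def2-TZVP//B3LYP-D3(BJ)/def2-SVP in the gas phase. The pair that shares one functional closes the series with a barrier that comes to 26.4 kcal/mol above the separated molecules, in electronic energy at ωB97X-D/6-311+G(d,p)//B3LYP-D3(BJ)/def2-SVP in the gas phase. Its partner has a barrier that comes to 26.5 kcal/mol above the separated molecules, in electronic energy at ωB97X-D/def2-TZVP//B3LYP-D3(BJ)/def2-SVP in the gas phase.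

The remaining question concerns the separated molecules of the two sides. In the same order of levels, the series opens with a reaction energy of -9.7 kcal/mol between the separate, relaxed molecules of the two sides, in electronic energy at B3LYP-D3(BJ)/def2-SVP in the gas phase and a reaction energy of -9.2 kcal/mol between the separate, relaxed molecules of the two sides, in electronic energy at B3LYP/def2-SVP//B3LYP-D3(BJ)/def2-SVP in the gas phase. It goes on with a reaction energy of -10.4 kcal/mol between the separate, relaxed molecules of the two sides, in electronic energy at PBE0-D3(BJ)/def2-SVP//B3LYP-D3(BJ)/def2-SVP in the gas phase and a reaction energy of -6.1 kcal/mol between the separate, relaxed molecules of the two sides, in electronic energy at M06-2X/def2-TZVP//B3LYP-D3(BJ)/def2-SVP in the gas phase. It ends with a reaction energy of -8.2 kcal/mol between the separate, relaxed molecules of the two sides, in electronic energy at ωB97X-D/6-311+G(d,p)//B3LYP-D3(BJ)/def2-SVP in the gas phase and a reaction energy of -8.8 kcal/mol between the separate, relaxed molecules of the two sides, in electronic energy at ωB97X-D/def2-TZVP//B3LYP-D3(BJ)/def2-SVP in the gas phase.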